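Bonds to account for, read off this drawing: `CN(Cc1cc2ccccc2n1C)C(=O)/[CH:8]=[CH:9]/c1cnc(N)nc1.C1[CH:1]=[CH:3][CH:4]=[CH:6]1>>CN(Cc1cc2ccccc2n1C)C(=O)[C@H:8]1[C@H:9](c2cnc(N)nc2)[C@H:1]2C[C@@H:6]1[CH:4]=[CH:3]2`. C9-C1 and C8-C6 form, and nothing drawn breaks outright. C8-C9 turns into a single bond, C1-C3 and C4-C6 each drop to a single bond, and C3-C4 becomes a double bond. Read left to right, the step is a Diels-Alder reaction.

What sits on the reacting atoms? C8 carries the amide carbonyl, whose nitrogen bears a methyl group and a methylene linked to an indole ring. C9 carries an aminopyrimidine ring. C1 and C6 are the two ends of the cyclopentadiene, both joined to its ring methylene carbon. Different groups on the two alkene carbons, so the open questions are these: do the two new bonds look alike at the transition state, how far has each come, and which partner gives electrons? The energies and coordinates rest on the neural network potential OrbMol v2. The potential was fitted to ωB97M-V/def2-TZVPD. Geometries and energies both carry a correction from a small network trained on related steps at the potential's target DFT level.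

Which forming bond is the shorter there? C8-C6 at the saddle point, 2.25 Å, is longer than C9-C1, 2.14 Å. For scale, compare a C9-C1 distance of 1.57 Å at the end of the path and a C8-C6 distance of 1.57 Å at the path's end.

For what comes next, GFN2-xTB yielded the Wiberg bond orders and the charges. How far have the new bonds come? The computation returns a bond order of 0.35 for C9-C1 at the saddle and a bond order of 0.30 for C8-C6. The alkene side shows a bond order of 1.42 for C8-C9. The cyclopentadiene carries a bond order of 1.43 for C1-C3, a bond order of 1.42 for C3-C4 and a bond order of 1.46 for C4-C6.

Which way does charge go between the partners? The substrate has taken up electron density at the saddle point, and the cyclopentadiene has given up electron density at the transition state.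

Now the energy: how high is this step, and where does it finish? For the energies, the zero is the complex of both partners, in gas-phase electronic energy. The step has a 22.5 kcal/mol barrier. It closes with an energy change of -18.7 kcal/mol from start to end of the path. One arrangement and conformer of the partners was followed, and a lower one is not ruled out. The carbonyl group on the alkene lies away from the diene (exo), and the other approach is not told here.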